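Start with what sits on the reacting atoms, in the reaction as drawn: `Cl[C:2]([CH:3]=[CH2:7])=[CH2:5].CC/[CH:9]=[N:4]/C>>CC[C@@H:9]1[CH2:5][C:2](Cl)=[CH:3][CH2:7][N:4]1C`. Look at the diene side. C5 is a methylene end, and its neighbour C2 carries the chlorine. C7 is the other methylene end, and its neighbour C3 carries a hydrogen. Now the other partner: C9 carries an ethyl group and a hydrogen, and N4 carries a methyl group. What must change? C5-C9 forms and C7-N4 forms, so a ring of six atoms closes, with the chlorine still on C2. C2-C3 rises to a double bond. C5-C2 drops to a single bond, C3-C7 drops to a single bond, and C9-N4 drops to a single bond. As drawn, from left to right, this step is a hetero-Diels-Alder reaction of a diene with a heterodienophile. The saddle point in front of you is the exo one, with the ethyl group as reference, and its reacting atoms form a ring of six atoms.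

So how high is that saddle point? And when somebody quotes you "the barrier", which number do they mean? Fix one convention before any energy: the setting, unless another is named: electronic energy, ωB97M-V/def2-TZVP//B3LYP-D3(BJ)/def2-SVP, the gas phase, with a barrier measured from the separated molecules. In the calculation, the saddle point stands at a barrier of 23.0 kcal/mol at ωB97M-V/def2-TZVP//B3LYP-D3(BJ)/def2-SVP in the gas phase, in electronic energy, above the separated molecules.

Now walk through the kinds of energy. What happens once zero-point energy comes in? You arrive at a barrier of 25.1 kcal/mol at ωB97M-V/def2-TZVP//B3LYP-D3(BJ)/def2-SVP in the gas phase, in electronic energy with zero-point energy, above the separated molecules. Enthalpy next: here you have a barrier of 24.3 kcal/mol at ωB97M-V/def2-TZVP//B3LYP-D3(BJ)/def2-SVP in the gas phase, in enthalpy, above the separated molecules. Then free energy, where the calculation reports a barrier of 38.2 kcal/mol at ωB97M-V/def2-TZVP//B3LYP-D3(BJ)/def2-SVP in the gas phase, in free energy (harmonic, 1 atm), above the separated molecules.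

The treatment of low modes after Grimme gives each vibration an entropy between that of a harmonic oscillator and that of a free rotor, closer to the rotor the softer the vibration, while zero-point energy and enthalpy stay harmonic. With that treatment you reach a barrier of 38.7 kcal/mol at ωB97M-V/def2-TZVP//B3LYP-D3(BJ)/def2-SVP in the gas phase, in free energy (low modes after Grimme, 1 atm), above the separated molecules.

And the standard state? Switch it, and the harmonic route gives a barrier of 36.3 kcal/mol at ωB97M-V/def2-TZVP//B3LYP-D3(BJ)/def2-SVP in the gas phase, in free energy (harmonic, 1 M), above the separated molecules. The route after Grimme gives a barrier of 36.8 kcal/mol at ωB97M-V/def2-TZVP//B3LYP-D3(BJ)/def2-SVP in the gas phase, in free energy (low modes after Grimme, 1 M), above the separated molecules.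

Now hold the geometries fixed and change the level alone. What does each level give? Keeping the structures of the saddle point and of the minima on both sides as B3LYP-D3(BJ)/def2-SVP gave them, the barrier in electronic energy above the separated molecules in the gas phase is 17.4 kcal/mol at B3LYP-D3(BJ)/def2-SVP, 19.2 kcal/mol at M06-2X/6-31G(d), 18.0 kcal/mol at PBE0-D3(BJ)/def2-TZVP, 20.4 kcal/mol at ωB97X-D/def2-SVP and 23.0 kcal/mol at ωB97M-V/def2-TZVP. Next, set each against the level that supplied the geometries. Set against B3LYP-D3(BJ)/def2-SVP, M06-2X/6-31G(d)//B3LYP-D3(BJ)/def2-SVP raises the barrier, counted from the separated molecules, by 1.8 kcal/mol; both barriers are in electronic energy in the gas phase. On to the second comparison: set against B3LYP-D3(BJ)/def2-SVP, PBE0-D3(BJ)/def2-TZVP//B3LYP-D3(BJ)/def2-SVP moves the barrier, counted from the separated molecules, by 0.6 kcal/mol: the two values count as about the same; both barriers are in electronic energy in the gas phase. And the third: set against B3LYP-D3(BJ)/def2-SVP, ωB97X-D/def2-SVP//B3LYP-D3(BJ)/def2-SVP raises the barrier, counted from the separated molecules, by 3.0 kcal/mol; both barriers are in electronic energy in the gas phase.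

Where does the step lead? It leads to the ring `CC[C@@H]1CC(Cl)=CCN1C`. The path shows a reaction energy of -32.3 kcal/mol at ωB97M-V/def2-TZVP//B3LYP-D3(BJ)/def2-SVP in the gas phase, in electronic energy, between the minima at the two ends of the path. It also shows a reaction energy of -31.6 kcal/mol at B3LYP-D3(BJ)/def2-SVP in the gas phase, in electronic energy, between the minima at the two ends of the path.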